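Let me write the reaction down before anything else: `C[C:4](=[O:7])/[CH:5]=[CH:1]/O.C=[CH2:9]>>C=[CH:9][CH:1](O)/[CH:5]=[C:4](/C)[OH:7]`.

The forecaster pictured a group transfer at first sight of these structures. I need names for the two molecules. Partner A is `C=[CH2:9]`, which bears H9 and C9, and partner B is `C[C:4](=[O:7])/[CH:5]=[CH:1]/O`, which bears C1, C4, C5 and O7.

Now I read the drawn bonds. C9 carries H9. O7 is the carbonyl oxygen on C4, and C4 also carries a methyl group. C4 is joined to C5, C5 is double-bonded to C1, and C1 carries a hydroxyl group. Two bonds form and one breaks: C1-C9 is a new bond, O7-H9 is a new bond, and C9-H9 is lost. C4-O7 drops to a single bond, C4-C5 rises to a double bond, and C1-C5 drops to a single bond. The reacting atoms C1, C5, C4, O7, H9 and C9 form a ring of six atoms.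

I follow the forecaster on the cost. The forecaster reasoned that the carbon-hydrogen bond at C9 would be among the strongest of its kind. It argued that C9 would offer no allylic weakening. The forecaster expected C1 to sacrifice part of the conjugation as it rehybridised. The forecaster thought the hydroxyl group on C1 would make C1 a poor site for the new bond. To the forecaster, O7 should be a reasonable acceptor for H9. That alone would keep the step feasible. The forecaster guessed a value for the barrier from these points.

Next comes the look of the saddle point. The forecaster expected a late saddle point because the bond being broken was strong and the exchange would gain little driving force. C9-H9 should then be stretched hard. C1-C9 should already be advanced. H9 should be closer to being shared with O7. The forecaster guessed a length for C1-C9 and for C9-H9.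

That is the forecast. I open the calculation now. What does the path look like? The path runs in one stage.

I take the breaking bond. It starts from C9-H9 at 1.09 Å at the reactant end of the path. The optimised saddle point has C9-H9 at 1.33 Å at the transition state. The forecast of 1.38 Å for C9-H9 came out 0.05 Å too long, which counts as a hit.

Now the new carbon-carbon bond. Its goal is C1-C9 at 1.52 Å at the product end of the path. In the calculation the saddle point has C1-C9 at 2.02 Å at the transition state. The forecast of 2.15 Å for C1-C9 came out 0.13 Å too long, which counts as a hit.

On the oxygen side I note O7-H9 at 1.27 Å, against O7-H9 at 0.97 Å at the product end of the path.

So much for geometry. I move to energies, and I fix the convention: the level is ωB97M-V/def2-TZVP//B3LYP-D3(BJ)/def2-SVP in the gas phase and the energies are given in electronic energy, unless something else is named; a barrier is counted from the complex of the two partners. The balance of the step is a reaction energy in electronic energy between the minima at the two ends of the path at ωB97M-V/def2-TZVP//B3LYP-D3(BJ)/def2-SVP in the gas phase that comes to -5.2 kcal/mol.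

What does the saddle point cost, and who pays? I split the cost between the two partners. The electronic distortion energy of partner A at B3LYP-D3(BJ)/def2-SVP in the gas phase, 25.2 kcal/mol, and that of partner B, 24.7 kcal/mol, are about the same. Against that stands an electronic interaction energy of -12.3 kcal/mol between the two distorted partners at the transition state at B3LYP-D3(BJ)/def2-SVP in the gas phase.

Now the barrier itself, method by method. On the geometries optimised at B3LYP-D3(BJ)/def2-SVP, the saddle point's and those of the minima on both sides, the barrier in electronic energy above the complex of the two partners in the gas phase comes to 41.5 kcal/mol at B3LYP-D3(BJ)/def2-SVP, 44.4 kcal/mol at M06-2X/def2-TZVP and 45.7 kcal/mol at ωB97M-V/def2-TZVP. The blind forecast of 48.0 kcal/mol for the barrier in electronic energy above the complex of the two partners at ωB97M-V/def2-TZVP//B3LYP-D3(BJ)/def2-SVP in the gas phase came out 2.3 kcal/mol too high.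

One question remains, and I settle the terms for it: by bond order is meant the Wiberg bond order in the IAO basis, by charge the IAO charge, at B3LYP-D3(BJ)/def2-SVP. I read the three bonds that form and break. Here I find a C9-H9 bond order of 0.47 at the transition state, a C1-C9 bond order of 0.46 and an O7-H9 bond order of 0.39. The chain from C1 to O7 carries a C4-O7 bond order of 1.34, a C4-C5 bond order of 1.47 and a C1-C5 bond order of 1.24.

How far has the step gone at the saddle point? The three forming and breaking bonds have made 48% of their change in bond order on average. The calculation adds a synchronicity of 0.97 at the transition state. The blind forecast that the transition state would be late does not hold: the saddle point is central.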